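Question: for the rearrangement `C[Si](C)(C)C[C:6]([O:2][CH2:5][CH:4]=[CH2:9])=[CH2:8]>>C[Si](C)(C)C[C:6](=[O:2])[CH2:8][CH2:9][CH:4]=[CH2:5]`, how high is the barrier, and how does the number depend on the level at which it is evaluated?

Answer. One bond has to be made and one has to be broken. C8-C9 forms between the two terminal methylene carbons, and O2-C5 breaks. The four bonds in between change their order along with this. C6-O2 rises to a double bond and turns the enol ether oxygen into a ketone oxygen. C5-C4 rises to a double bond and gives the terminal alkene of the product. C8-C6 drops to a single bond, and C4-C9 drops to a single bond. The trimethylsilylmethyl group stays on C6 throughout and takes part in none of these changes; the reactant `[CH2:9]=[CH:4][CH2:5][O:2][C:6](=[CH2:8])C[Si](C)(C)C` thus becomes the ketone `[CH2:5]=[CH:4][CH2:9][CH2:8][C:6](=[O:2])C[Si](C)(C)C`. At the saddle point the reacting atoms O2, C5, C4, C9, C8 and C6 form a ring of six atoms, and the optimised structure has the boat shape.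

What does it cost to reach this ring, and what does the product give back? A word on conventions comes before any energy: unless something else is named, an energy here is an electronic energy at B3LYP-D3(BJ)/def2-SVP in the gas phase, and a barrier is counted from the reactant at its lowest located minimum. The saddle point and the minima on both sides were optimised at that level, and every other level named below is a single point on those structures. At the geometry's own level the calculation finds a barrier of 30.6 kcal/mol in electronic energy above the reactant at its lowest located minimum at B3LYP-D3(BJ)/def2-SVP in the gas phase. The step as a whole comes with a -21.7 kcal/mol reaction energy in electronic energy between the separate, relaxed molecules of the two sides at B3LYP-D3(BJ)/def2-SVP in the gas phase.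

What does the dispersion term contribute? With the term left out, the result is a barrier of 33.0 kcal/mol in electronic energy above the reactant at its lowest located minimum at B3LYP/def2-SVP//B3LYP-D3(BJ)/def2-SVP in the gas phase. Stated as a difference, at B3LYP-D3(BJ)/def2-SVP, in electronic energy, the D3(BJ) dispersion term lowers the barrier, counted from the reactant at its lowest located minimum, by 2.4 kcal/mol.

What does the other basis set listed for this functional give? Here the computed value is a barrier of 31.2 kcal/mol in electronic energy above the reactant at its lowest located minimum at B3LYP/6-31G(d)//B3LYP-D3(BJ)/def2-SVP in the gas phase. As for the shift, set against B3LYP-D3(BJ)/def2-SVP, B3LYP/6-31G(d)//B3LYP-D3(BJ)/def2-SVP moves the barrier, counted from the reactant at its lowest located minimum, by 0.6 kcal/mol, which counts as about the same, both in electronic energy in the gas phase.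

Next comes another functional with the dispersion term and the geometry's own basis set, which yields a barrier of 33.8 kcal/mol in electronic energy above the reactant at its lowest located minimum at PBE0-D3(BJ)/def2-SVP//B3LYP-D3(BJ)/def2-SVP in the gas phase. In this case, set against B3LYP-D3(BJ)/def2-SVP, PBE0-D3(BJ)/def2-SVP//B3LYP-D3(BJ)/def2-SVP raises the barrier, counted from the reactant at its lowest located minimum, by 3.2 kcal/mol, both in electronic energy in the gas phase. The reaction energy is evaluated there too, as a -22.8 kcal/mol reaction energy in electronic energy between the separate, relaxed molecules of the two sides at PBE0-D3(BJ)/def2-SVP//B3LYP-D3(BJ)/def2-SVP in the gas phase.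

The remaining level returns a barrier of 37.4 kcal/mol in electronic energy above the reactant at its lowest located minimum at M06-2X/def2-TZVP//B3LYP-D3(BJ)/def2-SVP in the gas phase. It also returns a -20.0 kcal/mol reaction energy in electronic energy between the separate, relaxed molecules of the two sides at M06-2X/def2-TZVP//B3LYP-D3(BJ)/def2-SVP in the gas phase. For the barrier, set against B3LYP-D3(BJ)/def2-SVP, M06-2X/def2-TZVP//B3LYP-D3(BJ)/def2-SVP raises the barrier, counted from the reactant at its lowest located minimum, by 6.8 kcal/mol, both in electronic energy in the gas phase.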